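Both paths start from the same two molecules, `C[N+:1](=[CH2:5])[N-:7]C(=O)C(F)(F)F` and `FC(F)(F)OC[C:9]#[CH:6]`, and a careful reader asks what these structures settle on their own. In the first molecule N1 bears a positive formal charge and N7 a negative one. C5 is a methylene end, double-bonded to N1; N1 also carries a methyl group, and N7 carries the trifluoroacetyl group. In the second molecule C6 and C9 share the triple bond; C6 carries a hydrogen, and C9 carries the methylene that leads on to the trifluoromethoxy group.

So much is common ground. C5 and N7 are the two ends that take up new partners, and C6 and C9 are the two atoms on offer. Drawn out, the product of either path is a five-membered ring. In each ring C5-N1 drops to a single bond, and the triple bond of the second molecule is drawn double.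

What is open is the pairing, and four atoms can pair across in two ways. One is the substituted carbon at carbon path, drawn as `C[N+:1](=[CH2:5])[N-:7]C(=O)C(F)(F)F.FC(F)(F)OC[C:9]#[CH:6]>>C[N:1]1[CH2:5][C:9](COC(F)(F)F)=[CH:6][N:7]1C(=O)C(F)(F)F`: C5-C9 forms, N7-C6 forms, and the product is `CN1CC(COC(F)(F)F)=CN1C(=O)C(F)(F)F`. The other is the substituted carbon at nitrogen path, drawn as `C[N+:1](=[CH2:5])[N-:7]C(=O)C(F)(F)F.FC(F)(F)OC[C:9]#[CH:6]>>C[N:1]1[CH2:5][CH:6]=[C:9](COC(F)(F)F)[N:7]1C(=O)C(F)(F)F`: C5-C6 forms, N7-C9 forms, and the product is `C[N:1]1[CH2:5][CH:6]=[C:9](COC(F)(F)F)[N:7]1C(=O)C(F)(F)F`. The names say where C9 ends up, bonded to a carbon in the one ring and to a nitrogen in the other.

Three questions stay open, and the drawings answer none of them. What do the two transition states look like? How high is each barrier? Can either pairing be named over the other?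

Geometry comes ahead of any energy. Take the path that joins C9 to C5, whose saddle point shows C5-C9 at 2.28 Å and N7-C6 at 2.23 Å at the transition state of the substituted carbon at carbon path. Then take the path that joins C9 to N7, whose saddle point shows C5-C6 at 2.10 Å and N7-C9 at 2.49 Å at the transition state of the substituted carbon at nitrogen path. These four distances say where the atoms stand in space; what they mean for the bonds comes up again further on.

Now the height of each saddle point, and for that a convention has to be fixed. The setting, unless another is named: electronic energy, ωB97M-V/def2-TZVP//B3LYP-D3(BJ)/def2-SVP, the gas phase, with a barrier measured from the separated molecules. In those terms, the barrier in electronic energy above the separated molecules at ωB97M-V/def2-TZVP//B3LYP-D3(BJ)/def2-SVP in the gas phase on the substituted carbon at carbon path, 9.6 kcal/mol, and that on the substituted carbon at nitrogen path, 8.7 kcal/mol, are about the same. What does the difference come to when it is written as a gap? The barrier in electronic energy above the separated molecules at ωB97M-V/def2-TZVP//B3LYP-D3(BJ)/def2-SVP in the gas phase of the substituted carbon at nitrogen path and that of the substituted carbon at carbon path lie 0.9 kcal/mol apart, which counts as about the same. The sceptic now puts the blunt question: can one path be named on these figures? The substituted carbon at nitrogen path and the substituted carbon at carbon path lie too close to name a winner.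

What of the two ring products at the far ends of the paths? The reaction energy in electronic energy between the separate, relaxed molecules of the two sides at ωB97M-V/def2-TZVP//B3LYP-D3(BJ)/def2-SVP in the gas phase on the substituted carbon at carbon path, -61.6 kcal/mol, and that on the substituted carbon at nitrogen path, -62.4 kcal/mol, are about the same.

That leaves the build of the transition states. A distance says where two atoms stand; how much of a bond exists there is a separate question, and it takes a bond order to answer it. The bond orders are of Wiberg's kind, in the IAO basis, at B3LYP-D3(BJ)/def2-SVP. How far have the forming bonds come on each path? The mean share of their change in bond order that the two forming bonds have made at the transition state of the substituted carbon at carbon path, 26%, and that at the transition state of the substituted carbon at nitrogen path, 27%, are about the same. Where does that put the saddle points along their paths? The transition state is early in both paths.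

Is the change spread evenly over the two new bonds? Take the path that joins C9 to C5: at the transition state of the substituted carbon at carbon path, C5-C9 and N7-C6 are about equally far along. Turn then to the path that joins C9 to N7: at the transition state of the substituted carbon at nitrogen path, N7-C9 is less advanced than C5-C6. One index sets the two saddle points next to each other, and here the synchronicity at the transition state of the substituted carbon at nitrogen path, 0.62, is smaller than that at the transition state of the substituted carbon at carbon path, 0.93.

One check remains for a doubter: what do the barriers look like at the level used for the geometries? The barrier in electronic energy above the separated molecules at B3LYP-D3(BJ)/def2-SVP in the gas phase on the substituted carbon at carbon path, 2.9 kcal/mol, and that on the substituted carbon at nitrogen path, 2.7 kcal/mol, are about the same.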